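`COC(=O)[C:2]1=[CH:9][CH:6]=[CH:8]C1.FC(F)(F)[CH:4]=[O:1]>>COC(=O)[C@@:2]12C[C@@H:8]([CH:6]=[CH:9]1)[C@H:4](C(F)(F)F)[O:1]2`

`C[C:2]1=[CH:9][CH:6]=[CH:8]C1.FC(F)(F)[CH:4]=[O:1]>>C[C@@:2]12C[C@@H:8]([CH:6]=[CH:9]1)[C@H:4](C(F)(F)F)[O:1]2`

Taken from left to right as drawn, the one reaction is a hetero-Diels-Alder reaction of a diene with a heterodienophile and so is the other.

The methoxycarbonyl member and the methyl member have the same aldehyde on the left-hand side: C4 is doubly bonded to O1 and carries a hydrogen and a trifluoromethyl group. Its partner in each member is a five-membered carbon ring with two double bonds, one from C2 to C9 and one from C6 to C8, and a methylene carbon that links C2 to C8. The right-hand side of each member is a single bicyclic molecule. C8-C4 forms, and C2-O1 forms. C2, C9, C6, C8, C4 and O1 now make up a ring of six atoms, and the methylene carbon bridges C2 and C8 across it. C4-O1, C9-C2 and C8-C6 each drop to a single bond, and C6-C9 rises to a double bond. The one group that is changed stands on C2: a methoxycarbonyl group in the methoxycarbonyl member, a methyl group in the methyl member. On the left-hand side, C2 is one end of the ring double bond to C9. On the right-hand side, the group stands on the same carbon, now bonded to O1. On both sides of both members, the group therefore sits directly on an atom whose bonds change.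

Lower means more negative or less positive, and a lower member is named only where the two differ by more than 1.0 kcal/mol; a reaction energy is, for both members, the difference between the separate, relaxed molecules of the two sides, left-hand side subtracted from right-hand side; structures are not part of the comparison: reactants and products are those optimised at B3LYP-D3(BJ)/def2-SVP for both levels; only the level changes; the reaction energies stay electronic and in the gas phase.

The methoxycarbonyl member's reaction energy at M06-2X/def2-TZVP amounts to -13.9 kcal/mol, the methyl member's to -22.2 kcal/mol; the two differ by 8.3 kcal/mol, with the methyl member the lower.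

At ωB97M-V/def2-TZVP the reaction energy of the methoxycarbonyl member is -15.5 kcal/mol and that of the methyl member -23.3 kcal/mol; the two differ by 7.8 kcal/mol, with the methyl member the lower.

Run the methyl member's reaction forwards and the methoxycarbonyl member's backwards, on paper: the energy of that exchange is the methyl member's reaction energy less the methoxycarbonyl member's.

The step from M06-2X/def2-TZVP to ωB97M-V/def2-TZVP changes the reaction energy of the methoxycarbonyl member by -1.6 kcal/mol and that of the methyl member by -1.1 kcal/mol; with its sign, the difference is -8.3 kcal/mol before and -7.8 kcal/mol after the change, 0.5 kcal/mol apart.

The count for this class covers 527 pairs built from 530 reactions: a reaction energy shifts by 0.7 kcal/mol in the median, a difference by 0.2 kcal/mol (sizes only); eight in ten differences change by 0.5 kcal/mol at most; ranking is possible at M06-2X/def2-TZVP for 373 pairs: at ωB97M-V/def2-TZVP the ranking comes out the same in 354, opposite in none, too close to call in 19; this pair was itself counted.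

Given a further pair from this class, the difference at M06-2X/def2-TZVP is kept as the estimate at ωB97M-V/def2-TZVP, with 0.5 kcal/mol either way covering eight cases out of ten; the ranking is kept in 354 of 373 ranked pairs; the 0.2 kcal/mol of a difference compares with 0.7 kcal/mol for a reaction energy on its own: at least double; whether either level is right in itself, these counts do not say.

In this pair the difference changes by 0.5 kcal/mol, within the rule's 0.5 kcal/mol; at M06-2X/def2-TZVP as at ωB97M-V/def2-TZVP, the lower reaction energy belongs to the methyl member.

How often such an estimate holds was counted on some computed cases of the class; for further cases it may hold less often.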